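`[CH2:8]=[O+:2][O-:9].Brc1ccc(CCCC[OH:1])cc1`

Two bonds have to be made and one broken: C8-O1 and O9-H1 form, and O1-H1 breaks, in the step `[CH2:8]=[O+:2][O-:9].Brc1ccc(CCCC[OH:1])cc1>>Brc1ccc(CCCC[O:1][CH2:8][O:2][OH:9])cc1`. The step drawn here, read from left to right, is an addition of the O-H bond of a single water or alcohol molecule across a carbonyl oxide, computed in the gas phase. The carbonyl oxide `[CH2:8]=[O+:2][O-:9]` is a chain of three heavy atoms: the methylene carbon C8 is doubly bonded to O2, which bears a formal positive charge, and O2 is singly bonded to the terminal O9, which bears a formal negative charge. The alcohol `Brc1ccc(CCCC[OH:1])cc1` carries its hydroxyl group at the end of a chain of four methylene groups, and that chain stands on a benzene ring with a bromine atom para to it. Only O1 and H1 of this partner take part in the drawn bond changes; the ring, the bromine atom and the chain come through unchanged. In the product `Brc1ccc(CCCC[O:1][CH2:8][O:2][OH:9])cc1`, O1 is bonded to C8, C8 to O2, O2 to O9 and O9 to the former H1. H1 has thus moved from O1 to the terminal O9. In the drawing, C8-O2 drops to a single bond, and both formal charges are gone.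

For the path, unless something else is named, barriers are counted from the complex of the two partners and given in electronic energy, in the gas phase, at B3LYP-D3(BJ)/def2-SVP. By bond order is meant the Wiberg bond order in the IAO basis, by charge the IAO charge. The distances to watch on the climb are C8-O1, O9-H1 and O1-H1. At 25% of the stretch of the path in which the bonds change, the electronic energy at B3LYP-D3(BJ)/def2-SVP in the gas phase is 4.7 kcal/mol above the complex of the two partners, with C8-O1 at 2.12 Å (bond order 0.26), O9-H1 at 1.61 Å (0.18), O1-H1 at 1.02 Å (0.69). Where does the transition state lie? The transition state comes at 30% of the stretch of the path in which the bonds change. The calculation finds a barrier that comes to 4.8 kcal/mol above the complex of the two partners, in electronic energy at B3LYP-D3(BJ)/def2-SVP in the gas phase. Beside it stands a barrier that comes to 2.7 kcal/mol above the complex of the two partners, in electronic energy at ωB97M-V/def2-TZVP//B3LYP-D3(BJ)/def2-SVP in the gas phase. How far have the three forming and breaking bonds come at the transition state? At the transition state the three forming and breaking bonds stand, on average, at 19% of their change in bond order; under 40% counts as early and over 60% as late, so it is early; the per cent of the stretch measures something else, the place on the way. Which is further along there, C8-O1 or O1-H1? C8-O1 is further along than O1-H1 at the transition state. Do O9-H1 and O1-H1 change one after the other, or with each other? Along the path O9-H1 and O1-H1 change together. The atoms to look at next are H1, O1 and O9, along with C8. At 95% of the stretch of the path in which the bonds change, the electronic energy at B3LYP-D3(BJ)/def2-SVP in the gas phase is 33.3 kcal/mol below the complex of the two partners, with C8-O1 at 1.43 Å (bond order 0.95), O9-H1 at 0.98 Å (0.79), O1-H1 at 1.80 Å (0.07). The point at 95% of that stretch is not the path's end: its energy stands 7.5 kcal/mol above the minimum at the product end of the path. The step has a reaction energy of -40.8 kcal/mol between the minima at the two ends of the path, in electronic energy at B3LYP-D3(BJ)/def2-SVP in the gas phase.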